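`[CH2:4]=[CH:8][CH:7]=[O:5].C1CO[CH:3]=[CH:6]C1>>C1CO[C@H:3]2[O:5][CH:7]=[CH:8][CH2:4][C@H:6]2C1`

`FC(F)(F)[C:7]([CH:8]=[CH2:4])=[O:5].C1CO[CH:3]=[CH:6]C1>>FC(F)(F)[C:7]1=[CH:8][CH2:4][C@H:6]2CCCO[C@H:3]2[O:5]1`

As drawn, from left to right, either reaction is a hetero-Diels-Alder reaction of a heterodiene with an alkene.

The formyl member and the trifluoroacetyl member share one alkene, a dihydropyran with a six-membered ring, in which the ring oxygen is bonded to C3 and the double bond joins C3 to C6. They also share the heterodiene chain of C4, C8, C7 and O5, with double bonds between C4 and C8 and between C7 and O5. In both reactions, C4-C6 and O5-C3 form as new bonds, and no bond breaks. C6-C3, C4-C8 and C7-O5 each drop to a single bond, and C8-C7 rises to a double bond. The one group that is changed stands on C8: a formyl group in the formyl member, where the heterodiene is propenal, and a trifluoroacetyl group in the trifluoroacetyl member, where it is a vinyl ketone. Within that group, C7 carries a hydrogen in the formyl member and a trifluoromethyl group in the trifluoroacetyl member. C7 is bonded to O5, an atom that gains a bond. Each product has a new six-membered ring of O5, C7, C8, C4, C6 and C3, with a double bond between C7 and C8, fused to the original ring at C3 and C6.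

A gap is called only where it is larger than 1.0 kcal/mol; either member's barrier starts from the separated molecules; one set of geometries, from B3LYP-D3(BJ)/def2-SVP, serves both kinds of energy, and the harmonic frequencies come from there too; the barriers are given at B3LYP-D3(BJ)/def2-SVP, in the gas phase, all of them; the free energies are for 298.15 K, each molecule taken as an ideal gas at 1 atm; from two separated molecules a barrier in free energy also counts the free motion that is lost when the two move as one at the saddle point, which the electronic energy leaves out. For the formyl member the barrier in electronic energy is 17.0 kcal/mol, for the trifluoroacetyl member it is 9.6 kcal/mol; the gap is 7.4 kcal/mol, and the lower barrier is the trifluoroacetyl member's. In free energy the barrier is 31.4 kcal/mol for the formyl member and 24.7 kcal/mol for the trifluoroacetyl member; the trifluoroacetyl member's is the lower by 6.7 kcal/mol. With the change of the kind of energy the formyl member's barrier moves by +14.4 kcal/mol and the trifluoroacetyl member's by +15.1 kcal/mol; the trifluoroacetyl member's barrier less the formyl member's makes a gap of -7.4 kcal/mol before the change and of -6.7 kcal/mol after, a move of 0.7 kcal/mol. Among 110 counted pairs that 138 reactions of the class form, a single barrier moves by a median of 14.5 kcal/mol, the gap of a pair by a median of 0.2 kcal/mol, signs left aside; eight of ten gaps stay within 0.4 kcal/mol; among the 65 pairs with a called gap in electronic energy the order is the same in free energy for 64, the other way round for none and too close to call for 1; this pair is one of those counted. When a further pair of the class is taken up, the estimate of the gap in free energy is the gap in electronic energy, to within 0.4 kcal/mol in eight cases of ten; the barriers themselves move at least twice as far: 14.5 kcal/mol in the median against 0.2 kcal/mol; none of these numbers says how accurate the harmonic treatment is. Worked on this pair: a move of 0.7 kcal/mol, beyond the allowance of 0.4 kcal/mol; the order of the two holds, with the trifluoroacetyl member the lower in electronic energy as in free energy.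

How often such an estimate holds was counted on some computed cases of the class; for further cases it may hold less often.

On the same geometries the more reliable ωB97M-V/def2-TZVP gives electronic barriers of 23.7 kcal/mol for the formyl member and 17.1 kcal/mol for the trifluoroacetyl member.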